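`C/[N+:6]([CH2-:1])=[CH:7]\c1ccccc1.Cl[C:3]#[CH:8]>>C[N:6]1[CH2:1][C:3](Cl)=[CH:8][C@@H:7]1c1ccccc1`

`C=C/[CH:7]=[N+:6](\C)[CH2-:1].Cl[C:3]#[CH:8]>>C=C[C@@H:7]1[N:6](C)[CH2:1][C:3](Cl)=[CH:8]1`

Taken from left to right as drawn, each of the two reactions is a 1,3-dipolar cycloaddition of an azomethine ylide to an alkyne.

The single change between the two structures is the group on C7: a phenyl ring in the phenyl member, a vinyl group in the vinyl member. On the left-hand side of each reaction stand two molecules, the azomethine ylide and the alkyne. In the ylide, N6 carries a methyl group and a formal positive charge, C1 is a methylene end with a formal negative charge, and C7 is bound to N6 by a double bond. In the alkyne, C3 bears the chlorine, C8 bears a hydrogen, and a triple bond joins the two. On the right-hand side of each reaction stands one molecule, a neutral five-membered ring of N6, C1, C3, C8 and C7. Two bonds are new there, C7-C8 and C1-C3; as drawn, no bond is gone. C7-N6 drops to a single bond, and C8-C3 drops to a double bond. In both members the changed group sits directly on C7, an atom whose bonds change: on the left-hand side at the carbon end of the double bond to N6, on the right-hand side at the ring carbon bonded to both N6 and C8.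

Reactants and products keep the structures optimised at B3LYP-D3(BJ)/def2-SVP, at whichever level their energy is computed; the four reaction energies are electronic energies, computed for the gas phase; for both members the reaction energy is taken between the separate, relaxed molecules of the two sides, right-hand side less left-hand side; a difference of 1.0 kcal/mol or less is too close to call; above that, the lower reaction energy is the more negative or less positive one. The reaction energies at B3LYP/def2-SVP are -84.7 kcal/mol (the phenyl member) and -78.1 kcal/mol (the vinyl member): a difference of 6.6 kcal/mol, and the phenyl member lies lower. Taken at B3LYP-D3(BJ)/def2-SVP, the reaction energy is -91.2 kcal/mol in the phenyl member's case and -84.7 kcal/mol in the vinyl member's; the difference comes to 6.5 kcal/mol, and the lower value belongs to the phenyl member. On paper, the vinyl member's reaction forwards and the phenyl member's backwards add up to an exchange, whose energy is the vinyl member's reaction energy less the phenyl member's. The shifts from B3LYP/def2-SVP to B3LYP-D3(BJ)/def2-SVP are -6.5 kcal/mol (the phenyl member) and -6.6 kcal/mol (the vinyl member); the difference reads +6.6 kcal/mol at B3LYP/def2-SVP and +6.5 kcal/mol at B3LYP-D3(BJ)/def2-SVP and so changes by 0.1 kcal/mol. Within the class (876 counted pairs from 582 reactions), the median shift of a reaction energy is 7.5 kcal/mol in size, the median change of a difference 0.6 kcal/mol; eight in ten differences change by 1.2 kcal/mol or less; ranking is possible at B3LYP/def2-SVP for 784 pairs: at B3LYP-D3(BJ)/def2-SVP the ranking comes out the same in 755, opposite in none, too close to call in 29; this pair is one of the pairs counted for the class. Looking ahead to the next pair of this class, the difference at B3LYP/def2-SVP is kept as the estimate at B3LYP-D3(BJ)/def2-SVP, with 1.2 kcal/mol either way covering eight cases out of ten; the lower member stays the lower in 755 of 784 pairs that can be ranked; single reaction energies are shifted at least twice as much, 7.5 kcal/mol against 0.6 kcal/mol in the median; the 1.2 kcal/mol reflects how the differences scatter, not how accurate either level is. Held against that rule, this pair's difference changes by 0.1 kcal/mol, within the rule's 1.2 kcal/mol; at B3LYP/def2-SVP as at B3LYP-D3(BJ)/def2-SVP, the lower reaction energy belongs to the phenyl member.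

How often such an estimate holds was counted on some computed cases of the class; for further cases it may hold less often.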